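On both sides of this step the same bonds hold, the same groups hang from the same atoms, and one drawing serves for start and end: `[O:8]=[C:3]([N:2]1[CH2:9][CH2:1][CH:5](/[C:7](c2ncccc2)=N/OC)[CH2:4][CH2:6]1)c1nc(-c2ccc(OC)c3nc(ccc32)C(F)(F)F)oc1CN`. The motion is a piperidine ring leaving its chair. The ring runs C1-C9-N2-C6-C4-C5 and back to C1, with N2 as its one nitrogen and C1, C9, C6 and C4 as its methylene carbons. Coordinates and energies rest on OrbMol v2 (a neural network potential). Two arms leave the ring at opposite ends, and both ride along as the ring folds. C5 carries C7, the carbon of an oxime ether, which also bears a pyridine ring through the carbon beside the pyridine nitrogen; the oxime oxygen holds a methyl group. N2 has three bonds, to C9, C6 and C3. C3 is the amide carbon, bonded to O8 and to an oxazole ring. That oxazole bears an aminomethyl group and a quinoline, and the quinoline in turn holds methoxy and trifluoromethyl groups.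

The drawing leaves several matters open. Where does C7 stand on the ring at the start? What forms does the ring take at the two minima? Does N2 keep the same geometry among its three bonds at all three points? How far does the amide tilt about N2-C3 at the top of the barrier? What does the fold cost in each direction, and does free energy tell the same story?

In the chair, C7 on C5 is equatorial. From the chair the ring goes over to a boat-like form. The sum of the three bond angles at N2 goes from about 355° in the chair to 359° at the top of the barrier and to about 360° in the boat-like form. The tilt about N2-C3, counted from flat, measures about 0° at the top of the barrier.

Barriers count from the starting form, in gas-phase electronic energy, except where stated. Leaving the chair requires a 7.4 kcal/mol barrier in electronic energy and a barrier of 7.6 kcal/mol in free energy at 298 K, low modes treated after Grimme. The path was traced from a single initial conformer. The second minimum sits 5.0 kcal/mol above the first in electronic energy. The potential was fitted to ωB97M-V with def2-TZVPD. The boat-like form is held by a barrier of 2.4 kcal/mol in electronic energy for the way back. In free energy at 298 K the end lies at 4.5 kcal/mol against the start. Other ways out of this chair, and the other chair, were not computed.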